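`[H]/[N:3]=[CH:9]/C(N)(N)[CH:4](O)[OH:6]`

Two bonds have to be made, C9-H4 and N3-H6, and two have to be given up: C4-H4 breaks and O6-H6 breaks. The whole step is `[H]/[N:3]=[CH:9]/C(N)(N)[CH:4](O)[OH:6]>>NC(N)([CH2:9][NH2:3])[C:4](O)=[O:6]`. In the reactant `[H]/[N:3]=[CH:9]/C(N)(N)[CH:4](O)[OH:6]` the carbon C4 carries two hydroxyl groups and the hydrogen H4, and it is joined through the diamino-substituted carbon to C9, which is doubly bonded to N3. The product `[NH2:3][CH2:9]C(N)(N)[C:4](=[O:6])O` holds a carboxylic acid group at C4 and an aminomethyl group built from C9 and N3. H4 therefore travels from carbon to carbon, while H6 travels from oxygen to nitrogen. In the same step C4-O6 rises to a double bond, and C9-N3 drops to a single bond. At the saddle point the reacting atoms form a ring of six atoms. The saddle point and the minima on both sides of it were optimised at B3LYP-D3(BJ)/def2-SVP in the gas phase; each further level enters as a single point on those geometries. How high is the climb when two hydrogens change places in this way? How much energy separates the two ends of the path? How does each answer depend on the level named with it? A convention is needed before any energy is quoted: unless something else is named, an energy here is an electronic energy at B3LYP-D3(BJ)/def2-SVP in the gas phase, and a barrier is counted from the minimum at the reactant end of the path. For the transfer of H4 and H6 the calculation finds a 46.1 kcal/mol barrier in electronic energy above the minimum at the reactant end of the path at B3LYP-D3(BJ)/def2-SVP in the gas phase. The two ends of the path are separated by a -26.4 kcal/mol reaction energy in electronic energy between the minima at the two ends of the path at B3LYP-D3(BJ)/def2-SVP in the gas phase. The next level carries the same name apart from the dispersion term, and it yields a 46.6 kcal/mol barrier in electronic energy above the minimum at the reactant end of the path at B3LYP/def2-SVP//B3LYP-D3(BJ)/def2-SVP in the gas phase. Set against the geometry's own level, going from B3LYP-D3(BJ)/def2-SVP to B3LYP/def2-SVP//B3LYP-D3(BJ)/def2-SVP, in electronic energy in the gas phase, moves the barrier, counted from the minimum at the reactant end of the path, by 0.5 kcal/mol, which counts as about the same. Its companion number is a -26.2 kcal/mol reaction energy in electronic energy between the minima at the two ends of the path at B3LYP/def2-SVP//B3LYP-D3(BJ)/def2-SVP in the gas phase. The remaining level differs in both parts of its name, and its single points come to a 53.0 kcal/mol barrier in electronic energy above the minimum at the reactant end of the path at M06-2X/def2-TZVP//B3LYP-D3(BJ)/def2-SVP in the gas phase. For the reaction energy the same single points return a -23.0 kcal/mol reaction energy in electronic energy between the minima at the two ends of the path at M06-2X/def2-TZVP//B3LYP-D3(BJ)/def2-SVP in the gas phase. As for the shift of this barrier, going from B3LYP-D3(BJ)/def2-SVP to M06-2X/def2-TZVP//B3LYP-D3(BJ)/def2-SVP, in electronic energy in the gas phase, raises the barrier, counted from the minimum at the reactant end of the path, by 6.8 kcal/mol.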